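`CN1[CH2:8][C:6](c2ccc([N+](=O)[O-])cc2)=[C:4](C)[CH2:1]1>>Cn1[cH:8][c:6](-c2ccc([N+](=O)[O-])cc2)[c:4](C)[cH:1]1.[H][H]`

`CN1[CH2:8][C:6](c2ccc(F)cc2)=[C:4](C)[CH2:1]1>>Cn1[cH:8][c:6](-c2ccc(F)cc2)[c:4](C)[cH:1]1.[H][H]`

One class holds both reactions shown: taken from left to right as drawn, either one is a loss of dihydrogen from a five-membered ring (a 1,4-elimination across the ring).

Same in both reactions: the left-hand side is one molecule, a five-membered ring made of the nitrogen, C8, C6, C4 and C1, with C8 and C1 each bonded to that nitrogen. The nitrogen carries a methyl group, C4 carries a methyl group, and C6 carries a substituted phenyl ring. The ring double bond is drawn between C6 and C4. C8 and C1 are methylene carbons; H8 is one of the two hydrogens on C8, and H1 is one of the two on C1.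

The right-hand side is two molecules: the five-membered ring with two double bonds in it, and dihydrogen. New on that side: the H8-H1 bond forms, C8-C6 rises to a double bond, and C4-C1 rises to a double bond. Gone from it: H8-C8 breaks, C1-H1 breaks, and C6-C4 drops to a single bond. C8 and C1 each keep one hydrogen.

One group is changed. The 4-nitrophenyl member has a nitro group on the phenyl ring, and the 4-fluorophenyl member has a fluorine atom in that position, para to the bond from the phenyl ring to C6. C6 is itself an atom whose bonds change, and the phenyl ring is bonded to it on both sides of each reaction. The nitro group or fluorine atom stands further off, on the para carbon of that phenyl ring.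

Right-hand side less left-hand side, taken between the separate, relaxed molecules of the two sides: that is either member's reaction energy; the same structures, those optimised at B3LYP-D3(BJ)/def2-SVP, are used at both levels; gas phase and electronic energy are common to the four reaction energies; a difference of 1.0 kcal/mol or less is too close to call; above that, the lower reaction energy is the more negative or less positive one.

The 4-nitrophenyl member's reaction energy at B3LYP-D3(BJ)/def2-SVP amounts to 5.0 kcal/mol, the 4-fluorophenyl member's to 6.2 kcal/mol; the 4-nitrophenyl member's reaction energy is the lower of the two, by 1.2 kcal/mol.

The reaction energies at ωB97M-V/def2-TZVP are 7.2 kcal/mol (the 4-nitrophenyl member) and 8.1 kcal/mol (the 4-fluorophenyl member); the two differ by 0.9 kcal/mol: too close to call.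

On paper, the 4-fluorophenyl member's reaction forwards and the 4-nitrophenyl member's backwards add up to an exchange, whose energy is the 4-fluorophenyl member's reaction energy less the 4-nitrophenyl member's.

The step from B3LYP-D3(BJ)/def2-SVP to ωB97M-V/def2-TZVP changes the reaction energy of the 4-nitrophenyl member by +2.2 kcal/mol and that of the 4-fluorophenyl member by +1.9 kcal/mol; that takes the difference from +1.2 kcal/mol to +0.9 kcal/mol: a change of 0.3 kcal/mol.

For 247 counted pairs from 215 reactions of the class, this change of level shifts a reaction energy by 1.4 kcal/mol and the difference within a pair by 0.1 kcal/mol, median sizes; in eight pairs out of ten the difference changes by at most 0.3 kcal/mol; for the 97 pairs that can be ranked at B3LYP-D3(BJ)/def2-SVP, the ranking at ωB97M-V/def2-TZVP is the same in 91, reversed in none and too close to call in 6; this pair is one of the pairs counted for the class.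

Looking ahead to the next pair of this class, carry the difference at B3LYP-D3(BJ)/def2-SVP over unchanged; eight times out of ten the difference at ωB97M-V/def2-TZVP lies within 0.3 kcal/mol of that; of the 97 ranked pairs the ranking survives in 91; a difference changes by 0.1 kcal/mol in the median, a reaction energy on its own shifts by 1.4 kcal/mol: at least twice as much; agreement between the two settings is counted; the accuracy of either level is a separate matter.

This pair: a change of 0.3 kcal/mol in the difference, within the 0.3 kcal/mol that covers eight pairs in ten; the 4-nitrophenyl member lies lower at B3LYP-D3(BJ)/def2-SVP, while at ωB97M-V/def2-TZVP no lower member can be named.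

How often such an estimate holds was counted on some computed cases of the class; for further cases it may hold less often.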